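The bonds that have to be made and broken are read from the labelled reaction `CC[C@@:4]1(C(F)F)[CH2:7][C:9](=O)[O:3]1>>CC[C:4](C(F)F)=[O:3].O=[C:9]=[CH2:7]`. The step drawn here, read from left to right, is a [2+2] cycloreversion of a beta-lactone to a ketene and a carbonyl compound. Two bonds break, C7-C4 and O3-C9, and these two share no atom; no bond forms between atoms that start out unbonded. The reactant is a four-membered ring of O3, C4, C7 and C9. C9 is the carbonyl carbon of the lactone: it bears a doubly bonded oxygen outside the ring and is joined to the ring oxygen O3 and to C7. C7 is a methylene carbon lying between C9 and C4. C4 is the one stereocentre as drawn; besides O3 and C7, it bears an ethyl group and a difluoromethyl group. The ring atoms end up in two molecules. One contains O3 and C4: C4-O3 rises to a double bond, giving a ketone with the ethyl and difluoromethyl groups on its carbonyl carbon, and C4 is no longer a stereocentre. The other is ketene, with C7 as its methylene end and C9 as its central carbon; C7-C9 rises to a double bond. The zero of every barrier is the reactant at its lowest located minimum; every structure stays as optimised in the gas phase; a solvent model changes the energy alone; barriers are told in electronic energy, at B3LYP-D3(BJ)/def2-SVP. For this step a barrier of 57.9 kcal/mol in a conductor-like polarizable continuum model of acetonitrile stands beside one of 58.2 kcal/mol in the SMD (solvation model based on density) continuum model of acetonitrile: a change of +0.3 kcal/mol. In the class as counted, 167 steps, the shifts centre on a median of +0.5 kcal/mol, with eight of ten inside +0.3 kcal/mol to +0.8 kcal/mol; this step belongs to those counted and lies at the lower edge of that span. For a further step that belongs to this class, add 0.5 kcal/mol to its barrier in the conductor-like model of acetonitrile to estimate the one in the SMD model of acetonitrile, the margin being 0.3 kcal/mol, the farthest that the span runs from its median; the margin takes up the spread of the shift: how near a continuum model comes to a real solvent is another matter; with 0.3 kcal/mol of margin on 0.5 kcal/mol, eight cases of ten share the sign of the shift, while its size runs from +0.3 kcal/mol to +0.8 kcal/mol. With this step's own numbers the rule reads 57.9 kcal/mol plus 0.5 kcal/mol, or 58.4 kcal/mol; computed in the SMD model of acetonitrile, the barrier is 58.2 kcal/mol; the two lie 0.2 kcal/mol apart, inside the margin; with nothing added the gap would be 0.3 kcal/mol.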